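`COC(=O)O[CH:8]=[CH2:10].N#Cc1cccc([C:1](=[O:4])[O:3][OH:6])c1`

On the alkene side of the drawing, C8 carries one hydrogen and the oxygen of a methyl carbonate group, while C10 is a methylene end. On the oxidant side, the carbonyl carbon C1 bears the carbonyl oxygen O4 and the peracid chain of O3, O6 and H6, and C1 is attached to a benzene ring that holds a cyano group meta to it. The reaction as drawn is `COC(=O)O[CH:8]=[CH2:10].N#Cc1cccc([C:1](=[O:4])[O:3][OH:6])c1>>COC(=O)O[C@H:8]1[CH2:10][O:6]1.N#Cc1cccc([C:1]([OH:4])=[O:3])c1`. As drawn, from left to right, this step is an epoxidation of an alkene by a peracid (the Prilezhaev reaction).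

O6 is the atom that passes from one molecule to the other. In the peracid it is bonded to O3 and to H6, and the O6-O3 bond and the O6-H6 bond both break. O6 then takes up bonds to both alkene carbons: C8-O6 and C10-O6 form, and C10-C8 drops to a single bond. H6 goes to the carbonyl oxygen O4, where the new H6-O4 bond forms. C1-O4 drops to a single bond, and O3, now parted from O6, remains on C1, where O3-C1 rises to a double bond. The cyano group and the methyl carbonate group stand outside these changes. New in the products are a three-membered epoxide ring of C8, C10 and O6, with C8 drawn as a stereocentre that bears the carbonate oxygen, and a carboxylic acid group on the benzene ring, with O3 as its carbonyl oxygen and O4 as its hydroxyl oxygen.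

The geometries come from B3LYP-D3(BJ)/def2-SVP; the barriers, electronic energies in the gas phase, count from the separated molecules. This step's barrier is 16.9 kcal/mol at B3LYP/def2-SVP and 11.2 kcal/mol at B3LYP-D3(BJ)/def2-SVP: it moves by -5.7 kcal/mol. The class's own record, 176 steps computed alike: a median move of -4.4 kcal/mol, eight of ten from -5.4 kcal/mol to -3.5 kcal/mol: this step lies under the lower end of that span. The barrier at B3LYP/def2-SVP with the class's median added came within 1.0 kcal/mol of the barrier at B3LYP-D3(BJ)/def2-SVP in eight of ten or more of these steps: allow for as much on a next step of the class. On this step itself 16.9 kcal/mol with the median added gives 12.5 kcal/mol, 1.3 kcal/mol from the 11.2 kcal/mol at B3LYP-D3(BJ)/def2-SVP: outside that allowance; taken as it is, the barrier at B3LYP/def2-SVP misses that at B3LYP-D3(BJ)/def2-SVP by 5.7 kcal/mol; this step is itself among the 176 steps counted.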